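You begin with the step as drawn: `n1c2[C@@H]([N:1](Cc3c(CN)cc(C(OC)=O)cc3)Cc3[nH]c4c(n3)cccc4)CCCc2ccc1.C[CH2:3][Br:6]>>COC(=O)c1ccc(C[N@@+:1](Cc2nc3ccccc3[nH]2)([C@H]2CCCc3cccnc32)[CH2:3]C)c(CN)c1.[Br-:6]`. What sits on the reacting atoms? N1 carries three carbon groups: a methylene on a benzene ring that bears the ester group and an aminomethyl group, a methylene joined to a benzimidazole, and a ring carbon of a saturated ring fused to a pyridine. And C3? It is a methylene carrying a methyl group and Br6. In the product N1 bears four carbon groups and a formal positive charge, and Br6 stands alone as bromide. Two bonds change: N1-C3 forms and C3-Br6 breaks. What happens here is a displacement of halide from an alkyl halide by a tertiary amine.

Now you have three questions to put. How high is the barrier at this one saddle point? In which kind of energy do you quote it? And from which zero do you count it? Let us fix the terms: the measure is gas-phase electronic energy, from the separated molecules, save where noted. A neural network potential named OrbMol v2 supplied both energies and geometries. On those terms the calculation returns a barrier that comes to 34.0 kcal/mol in electronic energy above the separate molecules. One starting conformer lies behind the barrier.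

What happens when you leave the bare electronic energy? Here we go on to free energy, where the treatment of low modes after Grimme places the entropy of each vibration between that of a harmonic oscillator and that of a free rotor, the softer the vibration the closer to the rotor, while zero-point energy and enthalpy stay harmonic. Free energy (low modes after Grimme, 298 K, 1 atm) in place of electronic energy raises the barrier measured from the separated molecules by 14.8 kcal/mol. The saddle point then carries a barrier that comes to 48.8 kcal/mol in free energy above the separated molecules.

And the zero? You have two molecules here, so you have a second place to count from. Counting from the partners' complex instead of the separate molecules puts 2.5 kcal/mol on the electronic barrier. The same saddle point shows a barrier that comes to 36.5 kcal/mol in electronic energy above the complex of both partners. Its free-energy counterpart is a barrier that comes to 37.6 kcal/mol in free energy above the complex of the two partners. The potential was built to copy ωB97M-V in def2-TZVPD.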